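`Brc1ccc([N+:4]([BH3-:7])=[CH2:2])cc1>>Brc1ccc([N:4]([BH2:7])[CH3:2])cc1`

`COc1ccc([N+:4]([BH3-:7])=[CH2:2])cc1>>COc1ccc([N:4]([BH2:7])[CH3:2])cc1`

Taken from left to right as drawn, each of the two reactions is a hydride shift from boron to carbon in the Lewis adduct of a borane and an imine.

The 4-bromophenyl member and the 4-methoxyphenyl member share the same four reacting atoms: N4, C2, B7 and H7. On the left-hand side of each reaction stands one molecule, in which N4 bears an aryl ring, a double bond to the methylene carbon C2 and a single bond to B7, a boron atom carrying three hydrogens, one of them H7. The drawing puts a formal positive charge on N4 and a formal negative charge on B7. On the right-hand side stands one uncharged molecule, in which C2 is a methyl carbon and B7 carries two hydrogens. The new bond on this side is H7-C2. B7-H7 breaks, and C2-N4 drops to a single bond.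

The one group that differs between the members is the aryl group on N4: 4-bromophenyl in the 4-bromophenyl member, 4-methoxyphenyl in the 4-methoxyphenyl member. On each side of each reaction it sits directly on N4, an atom whose bonds change. Its bromine atom or methoxy group stands further off, on the ring carbon para to the one bonded to N4.

The structures of reactants and products were optimised once, at B3LYP-D3(BJ)/def2-SVP, and their harmonic frequencies come from that level too; what is compared throughout is the reaction energy at B3LYP-D3(BJ)/def2-SVP in the gas phase; reaction energies are ranked with their signs, the more negative being the lower, and not ranked at 1.0 kcal/mol or less apart; for both members the reaction energy is taken between the reactant and the product, each at its lowest located minimum, right-hand side less left-hand side; the conditions behind a free energy are an ideal gas at 1 atm for each molecule, and 298.15 K.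

In electronic energy the 4-bromophenyl member shows a reaction energy of -32.4 kcal/mol, the 4-methoxyphenyl member one of -30.4 kcal/mol; the 4-bromophenyl member's reaction energy is the lower of the two, by 2.0 kcal/mol.

For the reaction energy in free energy the calculation returns -30.2 kcal/mol for the 4-bromophenyl member and -28.4 kcal/mol for the 4-methoxyphenyl member: a difference of 1.8 kcal/mol, and the 4-bromophenyl member lies lower.

Run the 4-methoxyphenyl member's reaction forwards and the 4-bromophenyl member's backwards, on paper: the energy of that exchange is the 4-methoxyphenyl member's reaction energy less the 4-bromophenyl member's.

From electronic energy to free energy, +2.2 kcal/mol is the shift of the 4-bromophenyl member's reaction energy and +2.0 kcal/mol that of the 4-methoxyphenyl member's; the difference was +2.0 kcal/mol and becomes +1.8 kcal/mol: a change of 0.2 kcal/mol.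

For 130 counted pairs from 95 reactions of the class, signs aside, the median is 2.0 kcal/mol for a reaction energy's shift and 0.5 kcal/mol for a difference's change, and 1.1 kcal/mol bounds the change in eight pairs out of ten; for the 86 pairs that can be ranked in electronic energy, the ranking in free energy is the same in 70, reversed in none and too close to call in 16; this pair was itself counted for the class.

Looking ahead to the next pair of this class, estimate the difference in free energy by the one in electronic energy; eight times out of ten the two lie within 1.1 kcal/mol; the ranking is kept in 70 of 86 ranked pairs; single reaction energies are shifted at least twice as much, 2.0 kcal/mol against 0.5 kcal/mol in the median; whether the harmonic treatment is right in itself, these counts do not say.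

The rule, applied to this pair, misses by 0.2 kcal/mol, within the 1.1 kcal/mol allowed; the 4-bromophenyl member stays the lower member, in electronic energy and in free energy.

How often such an estimate holds was counted on some computed cases of the class; for further cases it may hold less often.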